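The groups next to the reacting atoms can be read directly from the two partners. In `[CH:9]#[N+:6][NH-:7]`, a chain of three heavy atoms, C9 bears a single hydrogen and is drawn with a triple bond to N6, N6 carries the formal positive charge, and N7 at the other end bears a single hydrogen and the formal negative charge. No carbon substituent sits on this chain. In the alkyne `C[C:2]#[C:5]C=O`, C2 bears a methyl group, C5 bears an aldehyde group, and a triple bond joins these two carbons. Neither group is among the atoms that change bonds in the reaction as drawn.

The product is `C[c:2]1[nH:7][n:6][cH:9][c:5]1C=O`, a five-membered ring of C2, N7, N6, C9 and C5 with no formal charge on any atom. Its substituents can be traced back: the methyl group remains on C2, now next to N7 with its hydrogen, and the aldehyde group remains on C5, now next to C9 with its hydrogen. The ends of the chain thus meet the ends of the triple bond: C9 forms a new bond to C5, and N7 forms a new bond to C2. N6 takes no new partner and stands between C9 and N7 in the ring. As drawn, two bonds form in this step and no bond breaks. At the transition state the reacting atoms form a ring of five atoms. C9-N6 and C5-C2, both drawn as triple bonds in the partners, are ring bonds of the product. How high is the barrier of this step?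

Each number in a solvent rests on single points at the gas-phase geometries, in electronic energy at B3LYP-D3(BJ)/def2-SVP, and is set against the gas phase; the barrier is counted from the complex of the two partners; up to 0.5 kcal/mol counts as about the same. For this step the calculation finds a barrier of 14.6 kcal/mol in the gas phase. In the conductor-like model acetonitrile lowers the barrier by 2.5 kcal/mol and toluene lowers it by 1.4 kcal/mol. In SMD acetonitrile lowers the barrier by 3.1 kcal/mol and toluene lowers it by 1.8 kcal/mol. Between the conductor-like model and SMD the barrier differs most for acetonitrile: by 0.6 kcal/mol, SMD's being the lower. The charges are IAO charges. The labelled atoms are C9, N6 and N7 of the chain and C2 and C5 of the alkyne, and at them C9-C5 and N7-C2 form and C9-N6, N6-N7 and C5-C2 go down in bond order. Signs aside, the labelled atoms bear 0.30 e less charge at the transition state than at the reactant end of the path. In every 100 steps computed alike whose labelled atoms bear over 0.10 e less charge, signs aside, at the transition state, acetonitrile in the conductor-like model lowers the barrier in 31, raises it in 34 and leaves it about the same in 35: this step belongs to the 31 with the lower barrier; in SMD acetonitrile lowers this step's barrier.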